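`N#CC[N:7]1[CH2:8][CH2:9][C:4]1=O`

Let us start with the ring on the board. N7 sits in a four-membered ring with C8, C9 and C4, and it carries a cyanomethyl group outside that ring. C4 is the carbonyl carbon, bonded to N7 and C9 and bearing the oxygen. C8 and C9 are two methylene carbons, with no other groups on them. To get from `N#CC[N:7]1[CH2:8][CH2:9][C:4]1=O` to `N#CC[N:7]=[C:4]=O` and `[CH2:8]=[CH2:9]`, C9-C4 breaks and C8-N7 breaks, while C9-C8 rises to a double bond and N7-C4 rises to a double bond.

The step drawn here, read from left to right, is a [2+2] cycloreversion of a beta-lactam to an alkene and an isocyanate.

The saddle point and the minima on both sides are optimised at B3LYP-D3(BJ)/def2-SVP, and we call this the geometry's own level. Each other level we take up is a single point on those geometries. So we have two questions for the board. How high is this saddle point at each level, and what separates the two sides of the reaction at each level?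

The level is B3LYP-D3(BJ)/def2-SVP in the gas phase and the energies are given in electronic energy, unless something else is named; a barrier is counted from the reactant at its lowest located minimum. At the geometry's own level, the climb comes out as a 57.0 kcal/mol barrier in electronic energy above the reactant at its lowest located minimum at B3LYP-D3(BJ)/def2-SVP in the gas phase. Beside it we write a 22.1 kcal/mol reaction energy in electronic energy between the separate, relaxed molecules of the two sides at B3LYP-D3(BJ)/def2-SVP in the gas phase.

We take the basis sets one after another. What of B3LYP-D3(BJ)/6-31G(d)? The calculation finds a 54.4 kcal/mol barrier in electronic energy above the reactant at its lowest located minimum at B3LYP-D3(BJ)/6-31G(d)//B3LYP-D3(BJ)/def2-SVP in the gas phase. The two sides of the step stand at a 23.2 kcal/mol reaction energy in electronic energy between the separate, relaxed molecules of the two sides at B3LYP-D3(BJ)/6-31G(d)//B3LYP-D3(BJ)/def2-SVP in the gas phase. In electronic energy in the gas phase, the change from B3LYP-D3(BJ)/def2-SVP to B3LYP-D3(BJ)/6-31G(d)//B3LYP-D3(BJ)/def2-SVP lowers the barrier, counted from the reactant at its lowest located minimum, by 2.6 kcal/mol.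

And with the dispersion term taken out, on that same basis set? Now the board carries a 54.3 kcal/mol barrier in electronic energy above the reactant at its lowest located minimum at B3LYP/6-31G(d)//B3LYP-D3(BJ)/def2-SVP in the gas phase. For the step as a whole we note a 19.0 kcal/mol reaction energy in electronic energy between the separate, relaxed molecules of the two sides at B3LYP/6-31G(d)//B3LYP-D3(BJ)/def2-SVP in the gas phase. In electronic energy in the gas phase, the change from B3LYP-D3(BJ)/def2-SVP to B3LYP/6-31G(d)//B3LYP-D3(BJ)/def2-SVP lowers the barrier, counted from the reactant at its lowest located minimum, by 2.7 kcal/mol.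

What of B3LYP-D3(BJ)/def2-TZVP? Here the climb comes to a 51.4 kcal/mol barrier in electronic energy above the reactant at its lowest located minimum at B3LYP-D3(BJ)/def2-TZVP//B3LYP-D3(BJ)/def2-SVP in the gas phase. Next to it goes a 15.5 kcal/mol reaction energy in electronic energy between the separate, relaxed molecules of the two sides at B3LYP-D3(BJ)/def2-TZVP//B3LYP-D3(BJ)/def2-SVP in the gas phase. In electronic energy in the gas phase, the change from B3LYP-D3(BJ)/def2-SVP to B3LYP-D3(BJ)/def2-TZVP//B3LYP-D3(BJ)/def2-SVP lowers the barrier, counted from the reactant at its lowest located minimum, by 5.6 kcal/mol.

One more level remains. What of ωB97X-D/def2-SVP? We write down a 66.0 kcal/mol barrier in electronic energy above the reactant at its lowest located minimum at ωB97X-D/def2-SVP//B3LYP-D3(BJ)/def2-SVP in the gas phase. The step itself carries a 28.2 kcal/mol reaction energy in electronic energy between the separate, relaxed molecules of the two sides at ωB97X-D/def2-SVP//B3LYP-D3(BJ)/def2-SVP in the gas phase. In electronic energy in the gas phase, the change from B3LYP-D3(BJ)/def2-SVP to ωB97X-D/def2-SVP//B3LYP-D3(BJ)/def2-SVP raises the barrier, counted from the reactant at its lowest located minimum, by 9.0 kcal/mol.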